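Which bonds change in the reaction `CC(=O)[C:6]#[N+:2][O-:5].CS[C:3](C)=[CH2:7]>>CS[C@@:3]1(C)[O:5][N:2]=[C:6](C(C)=O)[CH2:7]1`, and how high is its barrier?

Two bonds have to be made, C6-C7 and O5-C3, and none breaks as drawn. The drawn order changes at C6-N2, which drops to a double bond, and at C7-C3, which drops to a single bond. N2-O5 is drawn single on both sides of the arrow.

Now the structures. In the reactant on the left, C6 carries an acetyl group and is joined by a triple bond to N2. N2 bears a positive formal charge and is bonded to O5, which bears a negative formal charge. The atoms C6 and O5 are therefore the two ends of a chain of three atoms. In the second reactant, C3 carries a methyl group and a methylthio group, and C7 is a methylene end joined to C3 by a double bond.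

The drawn product tells which end goes where. The oxygen end O5 goes to C3, the carbon with the sulfur, and the carbon end C6 goes to the methylene end C7. With both new bonds in place, a ring closes through C3, O5, N2, C6 and C7. In the product, C6 is double-bonded to N2 and still carries the acetyl group. C3 has four neighbours, namely O5, C7, the methyl carbon and the sulfur, and it is drawn with one configuration. The formal charges on N2 and O5 are gone as drawn. The bonds to the acetyl, methyl and methylthio groups stay as drawn. At the saddle point the reacting atoms form a ring of five atoms.

No structure was relaxed in a solvent: each number there rests on single points at the gas-phase geometries and is set against the gas phase; energies are electronic, at B3LYP-D3(BJ)/def2-SVP, the barrier counted from the complex of the two partners; 0.5 kcal/mol or less counts as about the same.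

The calculation gives this step a barrier of 10.5 kcal/mol in the gas phase.

In the conductor-like model acetonitrile lowers the barrier by 0.1 kcal/mol and toluene lowers it by 0.1 kcal/mol: both count as about the same as in the gas phase.

In SMD acetonitrile lowers the barrier by 0.4 kcal/mol and toluene lowers it by 0.4 kcal/mol: both count as about the same as in the gas phase.

For each solvent the two continuum models, the conductor-like one and SMD, give barriers within 0.5 kcal/mol of each other.

C3 ends up as the ring carbon joined to oxygen and sulfur at once.

The charges are IAO charges.

The labelled atoms are C6, N2 and O5 of the nitrile oxide unit and C3 and C7 of the alkene; at them C6-C7 and O5-C3 form, C6-N2 drops to a double bond and C7-C3 drops to a single bond.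

The labelled atoms bear 0.15 e less charge, whatever its sign, at the transition state than at the reactant end of the path.

Take 100 steps computed alike whose labelled atoms bear over 0.10 e less charge, signs aside, at the transition state: acetonitrile in the conductor-like model lowers the barrier in 31 of them, leaves it about the same in 38 and raises it in 31; this step is among the 38 with about the same barrier; in SMD acetonitrile leaves this step's barrier about the same.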